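Start with what the drawings alone allow. In `C1CC1[C:9]#[N+:4][O-:3]` the carbon C9 carries a cyclopropyl group on one side and is triply bonded to N4 on the other; N4 bears the formal positive charge and O3, at the end of the chain, the negative one. In `C[C:6]1=[CH:5]C1` the double bond C5-C6 is part of a three-membered ring: C6 carries a methyl group, C5 carries a hydrogen, and both are joined to the same ring methylene. The product `C[C@:6]12C[C@H:5]1[C:9](C1CC1)=[N:4][O:3]2` keeps both three-membered rings and adds a five-membered one.

Which bonds have to change to get there? C9-C5 forms and O3-C6 forms. C9-N4 drops to a double bond, and C5-C6 drops to a single bond. The reacting atoms O3, N4, C9, C5 and C6 make up a ring of five atoms at the transition state. The methyl-bearing carbon ends up on oxygen, the hydrogen-bearing carbon on C9.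

That much is bookkeeping. What remains open? How high is the climb? Where on the path does its top lie? How long are the two new contacts there, and how much bonding do they hold? Is there one stage of bond change or several?

Two conventions have to be fixed so that the figures mean something. As to bonding, bond orders are Wiberg bond orders in the IAO basis. As to energy, what follows is electronic energy at B3LYP-D3(BJ)/def2-SVP in the gas phase wherever nothing else is named, with each barrier counted from the complex of the two partners.

Now walk from the reactant end and stop at the top of the profile, looking at the two gaps between the partners: at 22% of the stretch of the path in which the bonds change the electronic energy at B3LYP-D3(BJ)/def2-SVP in the gas phase is 12.0 kcal/mol above the complex of the two partners, with C9-C5 at 2.27 Å (bond order 0.23), O3-C6 at 2.45 Å (0.16). Is this really the saddle point? In the calculation the transition state lies at 22% of the stretch of the path in which the bonds change. How is that position to be judged? Here judged by how far the bond changes have come, the transition state is early.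

The height of the climb deserves a second opinion. The path's own level yields a barrier of 12.0 kcal/mol in electronic energy above the complex of the two partners at B3LYP-D3(BJ)/def2-SVP in the gas phase. A single-point energy on the same geometry returns a barrier of 14.1 kcal/mol in electronic energy above the complex of the two partners at ωB97M-V/def2-TZVP//B3LYP-D3(BJ)/def2-SVP in the gas phase.

Beyond the top, what has to be known is how each new bond proceeds. For the carbon-carbon contact, C9-C5 reaches half of its change at 40% of the stretch of the path in which the bonds change. For the oxygen-carbon contact, O3-C6 reaches half of its change at 53% of that stretch. Does the path pause anywhere between these marks? The computed profile says that along the path the bonds change in one stage.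

Last, look near the product end, where the five-membered ring is closing, and ask once more for the two lengths, their bond orders and the energy: at 96% of the stretch of the path in which the bonds change the electronic energy at B3LYP-D3(BJ)/def2-SVP in the gas phase is 51.6 kcal/mol below the complex of the two partners, with C9-C5 at 1.53 Å (bond order 1.00), O3-C6 at 1.60 Å (0.85).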